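In `C=[C:1](C)[NH2:2].C/[N:8]=[CH:9]/O>>C=[C:1](C)[N:8](C)[CH:9](O)[NH2:2]`, the enamine `C=[C:1](C)[NH2:2]` has a methyl group and a methylene end on C1, beside the amino nitrogen N2, and the hydroxy imine `C/[N:8]=[CH:9]/O` has a methyl group on N8 and a hydroxyl group and one hydrogen on C9. Sorted by what happens to the bonds, this step stands with steps that start from two molecules, from a public data set, recomputed at one level, in which likewise two carbon-nitrogen bonds form, a carbon-nitrogen bond breaks and a carbon-nitrogen double bond becomes a single bond. The class takes in which changing bonds share an atom and leaves out all else in a structure; in size the members go up to 10 non-hydrogen atoms. Each of the three structures is drawn neutral, with formal charges on none of its atoms. In the enamine, N2 carries two hydrogens, and C1 is its one link to the carbon skeleton. In the hydroxy imine, N8 carries no hydrogen, and the double bond C9-N8 is the one link between the two reacting atoms of that molecule. Four atoms take part in the step: C1 and N2 from the enamine, C9 and N8 from the hydroxy imine. Between these atoms, C1-N2 breaks, C9-N2 forms, N8-C1 forms, and C9-N8 drops to a single bond. At the saddle point, C1, N2, C9 and N8 form a ring of four atoms. In the product `C=[C:1](C)[N:8](C)[CH:9]([NH2:2])O`, the new bonds leave N8 bearing its methyl group, C1 and C9, while C9 bears N2, N8, the hydroxyl group and one hydrogen, and C1 bears N8 beside its methyl group and methylene end. In this class two molecules meet at the saddle point; level, geometries and harmonic frequencies: B3LYP-D3(BJ)/def2-SVP; ideal gases, 298.15 K, 1 atm each; barriers count from the separated molecules. To the electronic barrier are added the changes in zero-point energy and thermal enthalpy and the entropy term, which is minus the temperature times the change in entropy. The electronic barrier of this step, 59.5 kcal/mol, becomes 73.0 kcal/mol in free energy: the correction amounts to +13.5 kcal/mol. By itself the entropy term is +13.7 kcal/mol: two molecules that moved freely are one unit at the saddle point, and that motion is now vibration. Over 102 counted steps of the class: a median correction of +13.9 kcal/mol, +12.0 kcal/mol to +15.1 kcal/mol for four in five; this step's correction lies inside that range. On a further step of the class add 13.9 kcal/mol to the electronic barrier and keep a margin of 1.9 kcal/mol: that held in at least four of five counted steps. Applied here the rule yields 73.4 kcal/mol, the calculation 73.0 kcal/mol; that leaves 0.4 kcal/mol, which is inside the margin.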